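The reaction is `C[O:4][C@H:1](O)[CH:3]=[C:8](O)O>>C[O:4][C:8](O)(O)/[CH:3]=[CH:1]/O`. In the reactant `C[O:4][C@H:1](O)[CH:3]=[C:8](O)O`, C1 is a saturated carbon that bears a hydrogen, a hydroxyl group and the methoxy oxygen O4. Its neighbour C3 bears one hydrogen and is drawn with a double bond to C8, and C8 bears two hydroxyl groups. In the product `C[O:4][C:8](O)(O)/[CH:3]=[CH:1]/O`, the methoxy group stands on C8, which now holds three oxygen atoms, and C1 keeps its hydroxyl group. Four bonds differ between the two drawings. C8-O4 forms. C1-O4 breaks. C8-C3 drops to a single bond. C1-C3 rises to a double bond. The reacting atoms C1, C3, C8 and O4 form a ring of four atoms at the transition state.

What would one expect from these drawings alone? The forecaster reasoned that the hydroxyl group on C1 would stabilise positive charge arising there as the methoxy group loosens. It reasoned that the double bond with its two hydroxyl groups would push electron density toward C1 and toward the departing oxygen. The forecaster pictured the transition state as a contact pair of a methoxide-like oxygen and a cation spread over C1, C3 and C8. It expected this support to reduce the cost of the shift, yet it held that cleaving a carbon-oxygen bond with no outside help would remain costly. The forecaster argued that the stabilisation would be concentrated at C1, so that the breaking bond should be further along than the forming one. It thought that C8 would engage O4 reluctantly, and it expected the forming contact to be the longer of the two.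

How long are the two contacts to oxygen at the saddle point? The calculation gives the following comparison: C8-O4 at the transition state, 2.31 Å, is longer than C1-O4, 2.26 Å. On the forming contact, the blind forecast of 2.15 Å for C8-O4 at the transition state came out 0.16 Å too short. On the breaking contact, the forecast of 2.05 Å for C1-O4 came out 0.21 Å too short.

Distances alone do not say how far each bond has changed. For that question, by bond order is meant the Wiberg bond order in the IAO basis, by charge the IAO charge, at B3LYP-D3(BJ)/def2-SVP on the data set's geometries. The calculation gives a bond order of 0.20 for C8-O4 at the transition state and a bond order of 0.26 for C1-O4. On how far each has come: C8-O4 has made 20% of its change in bond order, and C1-O4 has made 73% of its change in bond order. On which of the two is further along: the blind forecast that C1-O4 would be further along than C8-O4 at the transition state holds: at the transition state, C1-O4 is further along than C8-O4. The carbon frame is described by a bond order of 1.29 for C8-C3 at the transition state and a bond order of 1.38 for C1-C3. Where does the charge sit in this arrangement? The calculation gives O4 with a charge of -0.66 e, alongside C8 with a charge of 0.53 e and C1 with a charge of 0.22 e. As to the position of the saddle point between the two sides, the two forming and breaking bonds have made 47% of their change in bond order on average, and the transition state is central.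

The remaining question is how high the saddle point stands. For the energies, the level is B3LYP-D3/TZVP in the gas phase and the energies are given in electronic energy, unless something else is named; a barrier is counted from the reactant as the data set optimised it on its own. The energies are the RGD1 data set's own, at B3LYP-D3/TZVP; the set assigned the saddle point to this reaction with a trained classifier and reports no path followed from it at a DFT level; bond orders and charges are ours, at B3LYP-D3(BJ)/def2-SVP on the data set's geometries. The calculation gives a barrier of 48.5 kcal/mol in electronic energy at B3LYP-D3/TZVP in the gas phase (above the reactant as the data set optimised it on its own). On this quantity, the blind forecast of 31.0 kcal/mol for the barrier in electronic energy at B3LYP-D3/TZVP in the gas phase (above the reactant as the data set optimised it on its own) came out 17.5 kcal/mol too low. For the two sides, the calculation gives a reaction energy of -0.2 kcal/mol in electronic energy at B3LYP-D3/TZVP in the gas phase (between the molecules of the two sides, each as the data set optimised it on its own). For the back reaction it gives a reverse barrier of 48.6 kcal/mol in electronic energy at B3LYP-D3/TZVP in the gas phase (above the product as the data set optimised it on its own).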